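`O=C[C:6]1=[CH:3][C:8](=O)[C@@H:5]1F`

C8-C5 breaks, C8-C3 rises to a double bond, C6-C5 rises to a double bond and C3-C6 drops to a single bond, all in the same step of `O=C[C:6]1=[CH:3][C:8](=O)[C@@H:5]1F>>O=C/[C:6]([CH:3]=[C:8]=O)=[CH:5]\F`. That is the complete list of changes. One bond breaks outright, and no bond forms between atoms that were apart.

Start with the reactant, `O=C[C:6]1=[CH:3][C:8](=O)[C@@H:5]1F`. Its ring has four carbon atoms, and it is drawn with one double bond and one ketone group inside it. Going round: C6, C3, C8, C5, then back to C6. C6 carries a formyl group as its one substituent. C3 carries one hydrogen and nothing else. C8 is the ketone carbon, with its oxygen outside the ring. C5 is the stereocentre: it bears the fluorine and one hydrogen, and its two ring neighbours are C6 and C8. So the fluorine-bearing carbon is bonded directly to the ketone carbon, and the formyl group stands on the other ring neighbour of C5.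

Now the product, `O=[C:8]=[CH:3]/[C:6](C=O)=[CH:5]/F`. It is an open chain with no ring left, and it is a ketene. Reading along the carbon skeleton: C8, C3, C6, C5. C8 keeps its oxygen and is now the central carbon of the ketene unit. C3 keeps its hydrogen and is the other ketene carbon. C6 still holds the formyl group, and it is the branch point, bonded to the formyl carbon, to C3 and to C5. C5 keeps both the fluorine and the hydrogen and now stands at the end of the chain as an alkene carbon. It is a stereocentre no longer; the stereo information now lies in the alkene. As drawn, the fluorine on C5 and the formyl group on C6 stand on the same side of that double bond. The formyl group's own bonds and the bond to fluorine are off the list of changes.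

For this reaction's class there is a card, counted over 30 reactions that we computed ourselves; as drawn, each is an electrocyclic ring opening of a cyclobutenone to a vinylketene, and each has a path that joins its two ends; all of them are computed here along the path that forms the new stereogenic double bond in the (Z) form, and start from a 4-fluorocyclobutenone with a group at position 3. A barrier counts from the minimum at the reactant end of the path; all energies are electronic, at ωB97M-V/def2-TZVP//B3LYP-D3(BJ)/def2-SVP in the gas phase. Eight of ten barriers of the card lie between 24.6 kcal/mol and 38.5 kcal/mol; the median is 26.0 kcal/mol. The card's test on itself: each member is left out in turn and given the median of the others; the mean absolute error is 3.0 kcal/mol, and 77% of the estimates lie within two kcal/mol. Made without this reaction, the estimate is 26.0 kcal/mol. Calculated, the barrier is 23.7 kcal/mol. Against the card's middle eight tenths this barrier lies under the span's lower end. The estimate missed by 2.3 kcal/mol, too high; that is smaller than the card's mean error of 3.0 kcal/mol. At the saddle point, C8-C5: between 2.07 Å and 2.12 Å in eight of ten of the card's reactions, 2.10 Å by the card's estimate, 2.06 Å in the calculation. The saddle point is central, judged by how far the bond changes have come.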